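The question is how high the barrier of the step `C[C@@H:1]1[C:5](=[O:4])[CH2:2][CH:3]=[C:9]1C(=O)C(F)(F)F>>C/[CH:1]=[C:9](\C(=O)C(F)(F)F)[CH:3]=[CH2:2].[C-:5]#[O+:4]` stands and how the bonds look at its top. Seeing the structures, the forecaster thought that losing two carbon-carbon sigma bonds would be thermally demanding. As drawn, from left to right, this step is a cheletropic loss of carbon monoxide from a cyclic ketone to a diene. The ring on the left has five atoms: C1, C5, C2, C3 and C9. C5 carries the carbonyl oxygen O4, C1 carries the methyl group, C9 carries the trifluoroacetyl group, C2 is a methylene, and C3 is joined to C9 by a double bond. From left to right C1-C5 and C2-C5 break, C1-C9 and C3-C2 rise to double bonds, and C9-C3 drops to a single bond.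

The forecaster reasoned that the height of the barrier would depend on how far the developing conjugation of the diene could repay those two lost bonds. The triple bond of carbon monoxide would still be incomplete at that stage. The methyl and trifluoroacetyl groups should trim the barrier somewhat compared with an unsubstituted ring. The forecaster assumed that the two ring bonds to C5 would not break in step. C1-C5 should loosen first, on the mistaken premise that partial radical or cationic character on C1 would spread over C9 and the acyl carbonyl; in fact it would spread to C3, as C9 is the middle carbon of that allyl unit. The methylene C2 should get no such help, the forecaster wrongly supposed, because its partner C3 would offer no stabilising substituent; in fact C2 is allylic too, and radical character there would spread onto C9 and the acyl carbonyl. The forecaster expected C1-C5 to be long and substantially broken; C2-C5 should be only moderately stretched. The forecaster concluded that one bond running ahead of the other, with a carbon-oxygen bond still short of triple, would make the transition state central.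

Energies need a common footing: barriers are counted from the reactant at its lowest located minimum; unless something else is named they are given in electronic energy, in the gas phase, at ωB97M-V/def2-TZVP//B3LYP-D3(BJ)/def2-SVP. The balance of the whole step is a reaction energy of 29.0 kcal/mol in electronic energy between the separate, relaxed molecules of the two sides at ωB97M-V/def2-TZVP//B3LYP-D3(BJ)/def2-SVP in the gas phase. Now the climb itself. The barrier in electronic energy above the reactant at its lowest located minimum in the gas phase, always with the saddle point and the minima on both sides as optimised at B3LYP-D3(BJ)/def2-SVP, comes to 51.5 kcal/mol at B3LYP-D3(BJ)/def2-SVP, 50.7 kcal/mol at B3LYP/6-31G(d), 48.2 kcal/mol at B3LYP-D3(BJ)/def2-TZVP, 60.0 kcal/mol at ωB97X-D/def2-SVP and 54.0 kcal/mol at ωB97M-V/def2-TZVP. The blind forecast of 44.0 kcal/mol for the barrier in electronic energy above the reactant at its lowest located minimum at ωB97M-V/def2-TZVP//B3LYP-D3(BJ)/def2-SVP in the gas phase lies 10.0 kcal/mol under the calculated value.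

The geometry comes next, and the saddle point has a single imaginary frequency of 461i cm-1. In the calculation the bond to the methyl-bearing carbon runs from C1-C5 at 1.54 Å at the reactant end of the path to C1-C5 at 2.01 Å at the transition state. The forecast of 2.35 Å for C1-C5 is 0.34 Å longer than the calculated value. The bond to the methylene runs from C2-C5 at 1.54 Å at the reactant end of the path to C2-C5 at 2.28 Å at the transition state. The forecast of 1.85 Å for C2-C5 is 0.43 Å shorter than the calculated value.

Bonding needs a measure as well: bond orders are Wiberg bond orders in the IAO basis and charges are IAO charges, at B3LYP-D3(BJ)/def2-SVP. The two breaking bonds show a bond order of 0.46 for C1-C5 at the transition state and a bond order of 0.30 for C2-C5. The departing carbonyl has a bond order of 2.30 for C5-O4. The four-carbon chain shows a bond order of 1.28 for C1-C9, a bond order of 1.53 for C3-C2 and a bond order of 1.32 for C9-C3. The motion over the saddle point is shared as well: C1-C5 makes up 65% of the stretching of the two breaking bonds in the imaginary mode. Along the path the bonds change in one stage, and the calculation assigns a synchronicity of 0.86 at the transition state. At the transition state, C2-C5 is further along than C1-C5. In terms of progress, C1-C5 has made 51% of its change in bond order at the transition state, and C2-C5 has made 69% of its change in bond order. The two breaking bonds have made 60% of their change in bond order on average. The blind forecast that the transition state would be central does not hold: this is a late transition state.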